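Consider the step `C=[CH:3]O[CH:6]=[C:5](N)[NH2:7]>>[H]/[N:7]=[C:5](\N)[CH:6]1O[C:3]1=C.[H][H]`, in which one molecule gives a three-membered ring and dihydrogen. How high is the barrier, and where between the two sides does the transition state stand? The convention for the answer is this: unless something else is named, an energy here is an electronic energy at B3LYP-D3/TZVP in the gas phase, and a barrier is counted from the reactant as the data set optimised it on its own. The energies are the RGD1 data set's own, at B3LYP-D3/TZVP; the set assigned the saddle point to this reaction with a trained classifier and reports no path followed from it at a DFT level; bond orders and charges are ours, at B3LYP-D3(BJ)/def2-SVP on the data set's geometries.

Which bonds change? The reactant `C=[CH:3]O[CH:6]=[C:5](N)[NH2:7]` is a divinyl ether with two amino groups on C5. C3 carries H3 and is bonded to the ether oxygen, and C6 is bonded to the same oxygen. N7 is one of the two amino nitrogens and carries H7. In the products, C3-H3 breaks and N7-H7 breaks, and H7-H3 forms as the bond of dihydrogen. C6-C3 forms, so a ring of two carbons and the oxygen closes, with a methylene group left outside the ring on C3. The double bond drawn at C5-C6 drops to a single bond, and C5-N7 rises to a double bond.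

What shape does the saddle point have? Counting the reacting atoms H3, C3, C6, C5, N7 and H7 gives a ring of six atoms.

What would one expect for the barrier from the structures alone? The forecaster reasoned that both bonds to hydrogen are costly to break. It reasoned that the new bond between the hydrogens would repay this cost only when the two atoms are close to their final separation. The forecaster thought that the small ring with its outside double bond would add to the cost. It judged that the new carbon-nitrogen double bond should help without offsetting these costs. A very high barrier was therefore expected.

The calculation gives an 87.7 kcal/mol barrier in electronic energy at B3LYP-D3/TZVP in the gas phase (above the reactant as the data set optimised it on its own). On the height of the barrier: the blind forecast of 75.0 kcal/mol for the barrier in electronic energy at B3LYP-D3/TZVP in the gas phase (above the reactant as the data set optimised it on its own) came out 12.7 kcal/mol too low.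

How does the product side stand in energy? The calculation gives a reaction energy of 36.7 kcal/mol in electronic energy at B3LYP-D3/TZVP in the gas phase (between the molecules of the two sides, each as the data set optimised it on its own). For the way back it gives a 51.1 kcal/mol reverse barrier in electronic energy at B3LYP-D3/TZVP in the gas phase (above the separate products, each as the data set optimised it on its own).

How far apart are the hydrogens at the saddle point? The forecaster expected the carbon-hydrogen bond to be clearly stretched there. It expected the two hydrogens to be close to a proper dihydrogen bond but not yet at its final length. The geometry shows H7-H3 at 0.99 Å and C6-C3 at 1.54 Å and C3-H3 at 1.49 Å and N7-H7 at 1.33 Å at the transition state. For the new bond, the forecast of 0.98 Å for H7-H3 came out 0.01 Å too short, which counts as a hit. For the breaking bond at carbon, the forecast of 1.50 Å for C3-H3 came out 0.01 Å too long, which counts as a hit.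

How far has each bond come? A word on the measures is needed here: the bond orders are of Wiberg's kind, in the IAO basis and the charges are IAO charges, at B3LYP-D3(BJ)/def2-SVP on the data set's geometries. For the ring closure, C6-C3 has made 85% of its change in bond order at the transition state, while H7-H3 has made 41% of its change in bond order. For the two bonds that give up hydrogen, C3-H3 has made 58% of its change in bond order, and N7-H7 has made 53% of its change in bond order. Among the comparisons that the calculation allows, C6-C3 is further along than C3-H3 at the transition state, and at the transition state, C3-H3 is further along than H7-H3. The chain between C6 and N7 shows a C5-C6 bond order of 1.09 at the transition state and a C5-N7 bond order of 1.52.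

Where does that place the transition state? Over the whole set, the four forming and breaking bonds have made 59% of their change in bond order on average, and the transition state is central.

Answer: a barrier of 87.7 kcal/mol in electronic energy at B3LYP-D3/TZVP in the gas phase (above the reactant as the data set optimised it on its own); a central transition state.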